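The question: in the step `COC(=O)C[N+:1](=[CH2:9])[O-:5].C/[CH:4]=[CH:8]/C=O>>COC(=O)C[N:1]1[CH2:9][C@@H:4](C)[C@H:8](C=O)[O:5]1`, which bonds change, what ring results, and how high is the barrier?

Two bonds have to be made, C9-C4 and O5-C8, and none has to break. C9-N1 drops to a single bond, and C4-C8 drops to a single bond.

The partner on the left is the nitrone `[CH2:9]=[N+:1]([O-:5])CC(=O)OC`. Its three-atom unit runs C9, N1, O5: C9 is a methylene end, doubly bonded to N1; N1 bears the formal positive charge and O5 the formal negative charge. The third substituent on N1 is a methylene group that carries the ester group. The other partner is `C/[CH:4]=[CH:8]/C=O`, a four-carbon aldehyde with one double bond, drawn trans. C4 bears the methyl group and C8 bears the formyl group, and each of the two keeps one hydrogen.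

Now read the connections forward. The ends of the nitrone unit, C9 and O5, have to reach the two alkene carbons: C9 goes to C4, the carbon with the methyl group, and O5 goes to C8, the carbon with the formyl group. That closes the product `COC(=O)C[N:1]1[CH2:9][C@@H:4](C)[C@H:8](C=O)[O:5]1`, an isoxazolidine: a five-membered ring of N1, C9, C4, C8 and O5, in which N1 and O5 stay directly bonded. Neither N1 nor O5 carries a formal charge in the product. Three substituents stand on this ring: the ester arm on N1, the methyl group on C4 and the formyl group on C8. C4 and C8 are drawn there as stereocentres with defined configuration. The transition state is exo, with the formyl group s-cis to the C4-C8 double bond, and its reacting atoms form a ring of five atoms.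

What remains is the height of the barrier.

Each number in a solvent rests on single points at the gas-phase geometries, in electronic energy at B3LYP-D3(BJ)/def2-SVP, and is set against the gas phase; the barrier is counted from the complex of the two partners; up to 0.5 kcal/mol counts as about the same.

The calculation gives the step a barrier of 11.1 kcal/mol in the gas phase.

The conductor-like model raises the barrier by 0.5 kcal/mol in acetonitrile and raises it by 0.3 kcal/mol in toluene: both count as about the same as in the gas phase.

SMD raises the barrier by 0.1 kcal/mol in acetonitrile and raises it by 0.2 kcal/mol in toluene: both count as about the same as in the gas phase.

The conductor-like model and SMD lie within 0.5 kcal/mol of each other in the barrier, for each solvent.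

By charge is meant the IAO charge.

The labelled atoms are N1, O5 and C9 of the nitrone and C4 and C8 of the aldehyde, with C9-C4 and O5-C8 as the new bonds, C9-N1 and C4-C8 dropping to single bonds, and N1-O5 drawn single on both sides.

The labelled atoms bear 0.21 e less charge, whatever its sign, at the transition state than at the reactant end of the path.

Take 100 steps computed alike whose labelled atoms bear over 0.10 e less charge, signs aside, at the transition state: acetonitrile in the conductor-like model lowers the barrier in 31 of them, leaves it about the same in 37 and raises it in 32; this step is among the 37 with about the same barrier; in SMD acetonitrile leaves this step's barrier about the same.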